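Notes to self on one step: `[CH3:4][OH:7].COC[N:8]=[CH2:3]>>[CH2:4]=[O:7].COC[NH:8][CH3:3]`.

On first sight of these structures the forecaster thought that the alcohol would pass one hydrogen to the imine carbon as a hydride-like fragment and the other to the imine nitrogen as a proton. The step drawn here, read from left to right, is an uncatalysed transfer of two hydrogens from an alcohol to an imine. Partner A is `[CH3:4][OH:7]`, which bears H4, C4, O7 and H7, and partner B is `[CH2:3]=[N:8]COC`, which bears C3 and N8. Reading the drawing: C4 carries H4 and is joined to O7, which carries H7, and C3 is double-bonded to N8, which bears the methoxymethyl group. H4-C3 and H7-N8 form, H4-C4 and O7-H7 break, C4-O7 rises to a double bond and C3-N8 drops to a single bond.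

The forecaster reasoned that the hydride would leave C4 with no substituent to help it. It thought that the two hydrogens would have to move through a ring with awkward angles. It argued that bringing two molecules together would cost entropy as well. The forecaster judged that these costs would go straight into its figure for the barrier. For the transition state the forecaster expected the transfer between the two carbons to be the more advanced one in distance terms. It guessed one length for H4-C3 and one for H7-N8 on that picture. The forecaster reasoned that the step would be close to thermoneutral or mildly uphill. It concluded that the transition state should lie roughly midway and should count as central.

Now the calculation, beginning with the separated partners. A look at their frontier orbitals comes first. The gap from the HOMO of partner A to the LUMO of partner B at B3LYP-D3(BJ)/def2-SVP, 6.9 eV, is smaller than the gap from the HOMO of partner B to the LUMO of partner A at B3LYP-D3(BJ)/def2-SVP, 8.3 eV.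

Energies next. Barriers are counted from the separated molecules; unless something else is named they are given in free energy (low modes after Grimme, 1 atm), in the gas phase, at B3LYP-D3(BJ)/def2-SVP. Between the two sides of the step the calculation reports a -5.9 kcal/mol reaction energy in free energy (low modes after Grimme, 1 atm) between the separate, relaxed molecules of the two sides at B3LYP-D3(BJ)/def2-SVP in the gas phase. Now the climb, level by level. The calculation gives a barrier in free energy (low modes after Grimme, 1 atm) above the separated molecules at B3LYP-D3(BJ)/def2-TZVP//B3LYP-D3(BJ)/def2-SVP in the gas phase that comes to 34.8 kcal/mol. The next level brings a barrier in free energy (low modes after Grimme, 1 atm) above the separated molecules at M06-2X/6-31G(d)//B3LYP-D3(BJ)/def2-SVP in the gas phase that comes to 37.0 kcal/mol. One more level yields a barrier in free energy (low modes after Grimme, 1 atm) above the separated molecules at ωB97X-D/6-311+G(d,p)//B3LYP-D3(BJ)/def2-SVP in the gas phase that comes to 38.0 kcal/mol. Back where the geometries were optimised, the computed climb is a barrier in free energy (low modes after Grimme, 1 atm) above the separated molecules at B3LYP-D3(BJ)/def2-SVP in the gas phase that comes to 29.4 kcal/mol. The blind forecast of 40.0 kcal/mol for the barrier in free energy (low modes after Grimme, 1 atm) above the separated molecules at B3LYP-D3(BJ)/def2-SVP in the gas phase lies 10.6 kcal/mol over the calculated value.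

Then the saddle point itself. The optimised structure has a single imaginary frequency of 1192i cm-1. In that mode, O7-H7 makes up 37% of the stretching of the four forming and breaking bonds in the imaginary mode, and H4-C3 makes up 24% of the stretching of the four forming and breaking bonds in the imaginary mode.

Take the forming bonds one at a time, carbon side then nitrogen side. The computed path gives an H4-C3 distance of 1.12 Å at the product end of the path and an H4-C3 distance of 1.53 Å at the transition state. The forecast of 1.40 Å for H4-C3 is 0.13 Å shorter than the calculated value. On the nitrogen side the path gives an H7-N8 distance of 1.02 Å at the product end of the path and an H7-N8 distance of 1.16 Å at the transition state. The forecast of 1.25 Å for H7-N8 is 0.09 Å longer than the calculated value and counts as a hit. On the breaking side the path opens with an H4-C4 distance of 1.11 Å at the reactant end of the path and an O7-H7 distance of 0.98 Å. The saddle point then has an H4-C4 distance of 1.27 Å at the transition state and an O7-H7 distance of 1.32 Å. The forecaster's guess that the transfer between the two carbons would be the more advanced one in distance terms does not hold.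

Lengths alone are awkward to compare across different bonds, so bond orders come next. By bond order is meant the Wiberg bond order in the IAO basis, by charge the IAO charge. Comparing the forming bonds at the saddle point, the bond order of H4-C3 at the transition state, 0.33, is smaller than that of H7-N8, 0.57. For the breaking bonds, the bond order of H4-C4 at the transition state, 0.61, is larger than that of O7-H7, 0.32. The two bonds between heavy atoms show a C4-O7 bond order of 1.30 at the transition state and a C3-N8 bond order of 1.45. Along the path the bonds change in one stage.

How far has each bond come? H4-C3 has made 35% of its change in bond order at the transition state, and H4-C4 has made 37% of its change in bond order. On the oxygen and nitrogen side, O7-H7 has made 61% of its change in bond order, and H7-N8 has made 60% of its change in bond order. Of the two bonds to H4, at the transition state, H4-C4 and H4-C3 are about equally far along. Of the two bonds to H7, O7-H7 and H7-N8 are about equally far along at the transition state. Comparing the two forming bonds, H7-N8 is further along than H4-C3 at the transition state. The four forming and breaking bonds have made 48% of their change in bond order on average at the transition state. Which leaves the position of the saddle point on the path: the blind forecast that the transition state would be central holds: the saddle point is central.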